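How far along its path does the saddle point of this step lie, and where does that place the step among the steps of its class? On the pyridine ring of the reactant, `[N-:6]=[N+:2]=[N:4][c:9]1[n:3]cccc1C=O`, the azide group sits on C9, and C9 stands between the ring nitrogen N3 and the ring carbon that carries the aldehyde group. The aldehyde group is a direct neighbour of a reacting atom and sits on no reacting atom itself. On its other side N3 is bonded to a ring carbon bearing hydrogen, and the two ring carbons beyond that one bear hydrogen as well. The azide chain runs from C9 through N4 and N2 to the terminal N6; as drawn, N2 has a formal positive charge and N6 a formal negative charge. The reaction as drawn is `O=Cc1ccc[n:3][c:9]1[N:4]=[N+:2]=[N-:6]>>O=Cc1ccc[n:3]2[n:6][n:2][n:4][c:9]12`. As drawn, from left to right, this step is an azide-tetrazole ring closure.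

The terminal nitrogen N6 carries no substituent, and N3 in the reactant is bonded to two ring atoms only. The step joins these two atoms: N3-N6 forms. That is the one new bond, and no bond breaks as drawn, so the chain of three nitrogens stays attached to C9. Further bonds change their character in the drawing. C9-N4 is drawn single in the azide, and in the product it is a bond of the new ring. N2-N4 and N2-N6 are drawn double in the azide, and in the product they too are bonds of the new, aromatic ring. N3 ends up bonded to three ring atoms: C9, N6 and the ring carbon bearing hydrogen. The product, `O=Cc1ccc[n:3]2[n:6][n:2][n:4][c:9]12`, has a five-membered ring of four nitrogens and one carbon fused to the six-membered ring of the reactant. The two rings share C9 and N3. The formal charges of the azide chain are gone from the drawn product. The aldehyde group stands unchanged on its ring carbon, still next to C9, and the three ring carbons bearing hydrogen keep their hydrogens.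

At B3LYP-D3(BJ)/def2-SVP in the gas phase: electronic energies, counted from the minimum at the reactant end of the path; a bond's progress is the share made of its change in Wiberg bond order between the path's two ends. The step has a barrier of 20.4 kcal/mol and a reaction energy of +2.1 kcal/mol. The saddle point in numbers: N3-N6 1.98 Å (bond order 0.45). The 382 steps of its class, computed alike, have a median of 36% for how far the forming bond has come at the saddle point, and eight of ten lie between 23% and 39%; here it is 37%: this step lies inside that span. Halved at the median of their reaction energies, +0.9 kcal/mol, these steps show a median of 25% at the saddle points of the half with the lower reaction energies and of 38% in the other half: in this class the bonds have come less far at the saddle points of the steps with the lower reaction energies; this step is of the half with the higher reaction energies. Three classes computed alike, in the order of their median reaction energies, each with that median and with the median of how far the bonds have come at its saddle points: a 1,3-dipolar cycloaddition of an azomethine ylide to an alkene, 258 steps: -43.0 kcal/mol, 27%; a hetero-Diels-Alder reaction of a heterodiene with an alkene, 165 steps: -29.0 kcal/mol, 35%; this step's class, 382 steps: +0.9 kcal/mol, 36%. Within 13 points of the median of this step's class: there lie eight of ten or more of its steps, and so much a next step of the class has to allow for; less far the lower that next step's reaction energy. This step's reaction energy is better taken from ωB97M-V/def2-TZVP, which on the same geometries gives -3.6 kcal/mol. In electronic energy the step is therefore downhill, not uphill. At ωB97M-V/def2-TZVP the median reaction energy for this step's class would be about -5 kcal/mol in place of +0.9 kcal/mol, so over half of the steps counted for it are downhill, not uphill. At ωB97M-V/def2-TZVP the median reaction energy for the 1,3-dipolar cycloaddition of an azomethine ylide to an alkene would be about -52 kcal/mol in place of -43.0 kcal/mol.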